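A: The forecaster saw the structures, the bonds that change, the level, the medium and what was asked. It saw none of the calculation's numbers. The step in front of it is `CO[C:8]1=[CH:1][C:5](=O)[C@H:7]1Cl>>CO/[C:8]([CH:1]=[C:5]=O)=[CH:7]\Cl`.

B: Read the left side for me.

A: The reactant holds one four-membered ring, and every atom of that ring is carbon. C5 carries the carbonyl oxygen. C8 carries the methoxy group and shares the ring double bond with C1. C7 carries the chlorine and is joined to both C5 and C8.

B: And the right side?

A: The ring is gone. C5-C7 breaks, C5-C1 rises to a double bond, C8-C7 rises to a double bond and C1-C8 drops to a single bond. The methoxy group and the chlorine now stand on the two carbons of that C8-C7 double bond.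

B: Name the class.

A: As drawn, from left to right, this step is an electrocyclic ring opening of a cyclobutenone to a vinylketene.

B: What did the forecaster build on the two substituents?

A: The forecaster reasoned that the methoxy group on C8 would stabilise a partly unfolded, more polarised transition structure. The forecaster also reasoned that the chlorine on C7 would weaken the bond being broken. From these two groups it expected a barrier somewhat below that of the bare ring.

B: And the shape of the saddle point?

A: The forecaster reasoned that the breaking bond would reach the saddle point stretched some way short of the opened product. It guessed a definite length for C5-C7 on those grounds. The forecaster concluded that the transition state would be central, between the two ends of the path.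

B: Then let us go to the calculation. What do its energies refer to?

A: Unless something else is named, an energy here is an electronic energy at ωB97M-V/def2-TZVP on geometries from B3LYP-D3(BJ)/def2-SVP in the gas phase, and a barrier is counted from the reactant at its lowest located minimum.

B: What does a continuum around the molecule do to the climb?

A: For a start, going from the gas phase to a conductor-like polarizable continuum model of toluene at B3LYP-D3(BJ)/def2-SVP, in electronic energy, raises the barrier, counted from the reactant at its lowest located minimum, by 1.1 kcal/mol. Next, going from the gas phase to the SMD (solvation model based on density) continuum model of toluene at B3LYP-D3(BJ)/def2-SVP, in electronic energy, raises the barrier, counted from the reactant at its lowest located minimum, by 1.8 kcal/mol. Then, going from the gas phase to a conductor-like polarizable continuum model of acetonitrile at B3LYP-D3(BJ)/def2-SVP, in electronic energy, raises the barrier, counted from the reactant at its lowest located minimum, by 2.0 kcal/mol. And with the remaining model, going from the gas phase to the SMD (solvation model based on density) continuum model of acetonitrile at B3LYP-D3(BJ)/def2-SVP, in electronic energy, raises the barrier, counted from the reactant at its lowest located minimum, by 2.6 kcal/mol.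

B: And the height of the climb itself, across the functionals?

A: The barrier in electronic energy above the reactant at its lowest located minimum in the gas phase, always with the saddle point and the minima on both sides as optimised at B3LYP-D3(BJ)/def2-SVP, comes to 22.1 kcal/mol at B3LYP-D3(BJ)/def2-SVP, 20.9 kcal/mol at B3LYP-D3(BJ)/def2-TZVP, 23.8 kcal/mol at PBE0-D3(BJ)/def2-TZVP, 25.9 kcal/mol at ωB97X-D/def2-TZVP and 25.5 kcal/mol at ωB97M-V/def2-TZVP. The blind forecast of 26.0 kcal/mol for the barrier in electronic energy above the reactant at its lowest located minimum at ωB97M-V/def2-TZVP//B3LYP-D3(BJ)/def2-SVP in the gas phase came out 0.5 kcal/mol too high, which counts as a hit.

B: Now the bond that breaks. How far apart are C5 and C7 at the top?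

A: The calculation finds C5-C7 at 1.58 Å at the reactant end of the path and C5-C7 at 2.16 Å at the transition state. For that distance, the forecast of 2.10 Å for C5-C7 came out 0.06 Å too short, which counts as a hit.

B: What about the other bonds, and the two carbons that part?

A: A word on the measures first: the charges are IAO charges and the bond orders are of Wiberg's kind, in the IAO basis, at B3LYP-D3(BJ)/def2-SVP. On the question of stages, along the path the bonds change in one stage.

B: Start with the charges on the two carbons.

A: C5 shows a charge of 0.37 e on C5 at the reactant end of the path and a charge of 0.40 e on C5 at the transition state. On the chlorine-bearing carbon, C7 shows a charge of -0.16 e on C7 at the reactant end of the path and a charge of -0.28 e on C7 at the transition state.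

B: And the four bonds at the saddle point?

A: The optimised structure has a bond order of 0.37 for C5-C7 and a bond order of 1.38 for C5-C1. Beside these stand a bond order of 1.28 for C8-C7 and a bond order of 1.27 for C1-C8.

B: How far along is the breaking bond?

A: C5-C7 stands at 61% of its change in bond order. As for the place of the saddle point on the path, the blind forecast that the transition state would be central does not hold: the saddle point is late.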